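`[BH3-:1][NH3+:4].N#CC[N:7]=[CH2:5]>>[BH2:1][NH2:4].N#CC[NH:7][CH3:5]`

`[BH3-:1][NH3+:4].c1cc([N:7]=[CH2:5])co1>>[BH2:1][NH2:4].c1cc([NH:7][CH3:5])co1`

The pair shown is made of two reactions of a single class: from left to right as drawn, a transfer of two hydrogens from an amine borane to an imine each time.

Both reactions start from the same amine borane, `[BH3-:1][NH3+:4]`, with B1 bonded to N4, and both give the same compound of B1 and N4 on the right-hand side, `[BH2:1][NH2:4]`. Beside the amine borane on the left-hand side stands an imine with a C5-N7 double bond: `[CH2:5]=[N:7]CC#N` in the cyanomethyl member, `[CH2:5]=[N:7]c1ccoc1` in the 3-furyl member. On the right-hand side stands the amine made from it: `[CH3:5][NH:7]CC#N` in the cyanomethyl member, `[CH3:5][NH:7]c1ccoc1` in the 3-furyl member. Two bonds form, H4-N7 and H1-C5; two break, H4-N4 and B1-H1; and C5-N7 drops to a single bond. The one group changed is the group on N7: cyanomethyl in the cyanomethyl member, 3-furyl in the 3-furyl member. It sits on N7, an atom whose bonds change, on both sides of each reaction, with N7 between it and C5.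

One definition serves both members: right-hand side less left-hand side, taken between the separate, relaxed molecules of the two sides; the level B3LYP-D3(BJ)/def2-SVP and the gas phase are common to the four reaction energies; neither kind of energy has structures of its own: structures and harmonic frequencies are those of B3LYP-D3(BJ)/def2-SVP; lower means more negative or less positive, and a lower member is named only where the two differ by more than 1.0 kcal/mol; in the free energies the temperature is 298.15 K and each molecule is an ideal gas at 1 atm. The cyanomethyl member's reaction energy in electronic energy amounts to -35.3 kcal/mol, the 3-furyl member's to -34.0 kcal/mol; the difference comes to 1.3 kcal/mol, and the lower value belongs to the cyanomethyl member. For the reaction energy in free energy the calculation returns -33.5 kcal/mol for the cyanomethyl member and -32.6 kcal/mol for the 3-furyl member: too close to call, the difference being 0.9 kcal/mol. Run the 3-furyl member's reaction forwards and the cyanomethyl member's backwards, on paper: the energy of that exchange is the 3-furyl member's reaction energy less the cyanomethyl member's. The step from electronic energy to free energy changes the reaction energy of the cyanomethyl member by +1.8 kcal/mol and that of the 3-furyl member by +1.4 kcal/mol; the difference reads +1.3 kcal/mol in electronic energy and +0.9 kcal/mol in free energy and so changes by 0.4 kcal/mol. The count for this class covers 151 pairs built from 125 reactions: by size, reaction energies shift by 2.0 kcal/mol in the median and differences change by 0.4 kcal/mol; eight in ten differences change by no more than 0.8 kcal/mol; a lower member is named in electronic energy in 95 pairs; in free energy that member stays lower in 83, gives way in none, and the call is too close in 12; this pair is part of that count. For a pair of the class that was not counted, the difference in electronic energy is kept as the estimate in free energy, with 0.8 kcal/mol either way covering eight cases out of ten; the lower member stays the lower in 83 of 95 pairs that can be ranked; the 0.4 kcal/mol of a difference compares with 2.0 kcal/mol for a reaction energy on its own: at least double; what is measured is the change of the kind of energy, not the error of the harmonic treatment. For this pair the rule is off by 0.4 kcal/mol, a miss within the 0.8 kcal/mol that covers eight pairs in ten; in electronic energy the lower reaction energy belongs to the cyanomethyl member; in free energy the call is too close.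

How often such an estimate holds was counted on some computed cases of the class; for further cases it may hold less often.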